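`[Pd+:3](<-[OH:4][B-:5](O)([c:1]1cccs1)O)([c:2]1cn(c(nc1OC(F)F)=O)[C@@H]1O[C@H](CO)[C@H]([C@@H]1O)O)<-[P:6](C(C)(C)C)(C)C(C)(C)C>>[Pd:3]([c:1]1sccc1)([c:2]1cn([C@@H]2O[C@@H]([C@@H](O)[C@@H]2O)CO)c(nc1OC(F)F)=O)(<-[OH:4][B:5](O)O)<-[P:6](C(C)(C)C)(C)C(C)(C)C` is the step in front of you. Walk it from the thiophene ring at one end. Its carbon C1, beside the sulfur, holds B5, which also carries two hydroxy groups and the oxygen O4, and the drawing puts a negative charge on B5. O4 gives both its electrons to Pd3, the metal, which bears a positive charge. Look past the metal and you meet C2, a ring carbon of a pyrimidinone. That ring carries a difluoromethoxy group beside C2, a carbonyl group, and an arabinose ring on its nitrogen. Pd3 carries di-tert-butylmethylphosphine through P6. The neural network potential OrbMol v2 produced both geometries and energies. Which group moves? The thiophene ring, and in the end form it sits on Pd3, while B5 holds three oxygens and O4 stays on the metal. As drawn, the step is a transmetalation from boron to palladium. Pd3-C1 forms and C1-B5 breaks. This is a single step of the cycle, from a complex taken as already formed. Where does C1 sit at the outset, and how far does the shift run? At the start C1 is bound to B5 and already reaches the fourth site on Pd3. Pd3-C1 passes from 2.32 Å through 2.14 Å at the top of the barrier to 2.02 Å. In the starting form C1-B5 is 1.66 Å, at the top of the barrier 2.00 Å. The angle Pd3-C1-B5 is 86° in the starting form and 79° at the top of the barrier. What do the other bonds do? In the starting form B5-O4 is 1.58 Å, at the top of the barrier 1.48 Å, in the final form 1.40 Å. In the starting form Pd3-C2 is 1.99 Å, at the top of the barrier 1.99 Å, in the final form 1.98 Å. Pd3-P6 is 2.28 Å in the starting form, 2.32 Å at the top of the barrier and 2.40 Å in the final form. And which atoms face each other on the metal? At the top of the barrier C1 stands opposite P6, and O4 opposite C2. The potential imitates ωB97M-V with def2-TZVPD. What does the step cost? Counting starts at the starting minimum, in gas-phase electronic energy. You climb a barrier of 6.9 kcal/mol. A single starting conformer stands behind the barrier. And where do you land? Counted from the start, the final form is 7.2 kcal/mol lower, and from there the final form faces a barrier of 14.1 kcal/mol for the way back.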